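Let me get the drawing in front of me: `C/[N:5]=[C:7](C)/[CH:9]=[C:4](/C)[O:2][C:6](=O)c1ccoc1>>C[N:5](/[C:7](C)=[CH:9]\[C:4](C)=[O:2])[C:6](=O)c1ccoc1`. N5-C6 forms and O2-C6 breaks. That makes one bond made and one bond broken. As drawn, from left to right, this step is a 1,5-shift of an acyl group from oxygen to nitrogen.

I read the left side atom by atom. C6 is the carbonyl carbon of the acyl group, and it carries a five-membered ring with one oxygen in it. C6 is bonded to O2, and O2 is bonded to C4. C4 carries a methyl group and is double-bonded to C9. C9 is joined to C7. C7 carries a methyl group and is double-bonded to N5, and N5 carries a methyl group of its own. So the chain runs O2, C4, C9, C7, N5, and the acyl group travels from one end of it to the other.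

The chain has to reorganise as well. C7-C9 rises to a double bond. C4-O2 rises to a double bond. N5-C7 drops to a single bond. C9-C4 drops to a single bond. On the right, O2 is a carbonyl oxygen on C4, and N5 is bonded to its methyl group, C6 and C7.

Now the structures of the calculation. The saddle point and the minima on both sides were optimised at B3LYP-D3(BJ)/def2-SVP. Every other level here is a single point on those geometries. How high is the barrier at the level of the geometry? What does each other level give for this saddle point? By how much does each one differ?

I need an energy now. What follows is electronic energy at B3LYP-D3(BJ)/def2-SVP in the gas phase wherever nothing else is named, with each barrier counted from the reactant at its lowest located minimum. I begin with the reference: the step has a barrier of 6.8 kcal/mol in electronic energy above the reactant at its lowest located minimum at B3LYP-D3(BJ)/def2-SVP in the gas phase.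

Now the basis set changes and nothing else. This gives a barrier of 7.7 kcal/mol in electronic energy above the reactant at its lowest located minimum at B3LYP-D3(BJ)/def2-TZVP//B3LYP-D3(BJ)/def2-SVP in the gas phase. Next comes a level with another basis set. Here the step has a barrier of 8.4 kcal/mol in electronic energy above the reactant at its lowest located minimum at B3LYP/6-31G(d)//B3LYP-D3(BJ)/def2-SVP in the gas phase. Last comes another functional, on the original basis set. The calculation shows a barrier of 4.6 kcal/mol in electronic energy above the reactant at its lowest located minimum at PBE0-D3(BJ)/def2-SVP//B3LYP-D3(BJ)/def2-SVP in the gas phase.

What about the two ends of the step? I take the levels in the same order. I start from a -10.4 kcal/mol reaction energy in electronic energy between the separate, relaxed molecules of the two sides at B3LYP-D3(BJ)/def2-SVP in the gas phase. The next level brings a -9.9 kcal/mol reaction energy in electronic energy between the separate, relaxed molecules of the two sides at B3LYP-D3(BJ)/def2-TZVP//B3LYP-D3(BJ)/def2-SVP in the gas phase. After that I note a -8.0 kcal/mol reaction energy in electronic energy between the separate, relaxed molecules of the two sides at B3LYP/6-31G(d)//B3LYP-D3(BJ)/def2-SVP in the gas phase. The last level brings a -11.3 kcal/mol reaction energy in electronic energy between the separate, relaxed molecules of the two sides at PBE0-D3(BJ)/def2-SVP//B3LYP-D3(BJ)/def2-SVP in the gas phase.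

Now I set each barrier against the reference, level by level. I take the basis set change to begin with. In electronic energy in the gas phase, the change from B3LYP-D3(BJ)/def2-SVP to B3LYP-D3(BJ)/def2-TZVP//B3LYP-D3(BJ)/def2-SVP moves the barrier, counted from the reactant at its lowest located minimum, by 0.9 kcal/mol, which counts as about the same. The next level is the one with the other basis set. In electronic energy in the gas phase, the change from B3LYP-D3(BJ)/def2-SVP to B3LYP/6-31G(d)//B3LYP-D3(BJ)/def2-SVP raises the barrier, counted from the reactant at its lowest located minimum, by 1.5 kcal/mol (this shift includes the effect of dropping the dispersion correction). That leaves the other functional. In electronic energy in the gas phase, the change from B3LYP-D3(BJ)/def2-SVP to PBE0-D3(BJ)/def2-SVP//B3LYP-D3(BJ)/def2-SVP lowers the barrier, counted from the reactant at its lowest located minimum, by 2.2 kcal/mol.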